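`C[CH:1]=O.NN[N:2]=[CH2:8]`

The bonds to make and break run between C1, C8, N2 and H1 in `C[CH:1]=O.NN[N:2]=[CH2:8]>>C[C:1](=O)[CH2:8][NH:2]NN`. In this step a carbon-carbon bond forms, a hydrogen-nitrogen bond forms, a carbon-hydrogen bond breaks and a carbon-nitrogen double bond becomes a single bond; the steps of its class, steps that start from two molecules, taken from a public data set and computed anew, all share this pattern of bonds between the same elements. Of a structure only the changing bonds, and which of them have an atom in common, decide on membership; 10 non-hydrogen atoms is the largest member's size.

The first molecule is acetaldehyde, `C[CH:1]=O`. Its carbonyl carbon, C1, bears a methyl group, a doubly bonded oxygen and the hydrogen H1. The second molecule, `[CH2:8]=[N:2]NN`, is a straight chain of three nitrogens capped by a methylene end. N2 is the nitrogen at the capped end of that chain: it carries C8 by a double bond and the middle nitrogen by a single bond, and it has no hydrogen of its own. The middle nitrogen bears one hydrogen and links to a terminal amino group. C8 bears two hydrogens. Of the four reacting atoms, two come from each molecule: C1 and H1 from acetaldehyde, C8 and N2 from the nitrogen chain. C1-C8 forms, joining the two molecules through carbon. H1-N2 forms, C1-H1 breaks, and C8-N2 drops to a single bond. At the saddle point the reacting atoms form a ring of four atoms: C1, C8, N2 and H1. The product is a ketone with a new carbon-carbon link from C1 to the methylene carbon C8, and N2 now bears the former H1.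

In this class two molecules meet at the saddle point; its barriers here are measured from the separated molecules, at B3LYP-D3(BJ)/def2-SVP, gas phase, on that level's own geometries and harmonic frequencies. Zero-point energy is what a molecule's vibrations keep at absolute zero; a barrier takes in its change from starting point to saddle point. A correction of -0.4 kcal/mol leads from this step's barrier of 48.3 kcal/mol in electronic energy to 47.9 kcal/mol with zero-point energy. The class is counted over 75 steps: their median correction is -1.8 kcal/mol, and four in five of them fall between -2.5 kcal/mol and -0.5 kcal/mol; the step told here lies over that range. For a further step of the class: its electronic barrier less 1.8 kcal/mol, margin 1.3 kcal/mol: enough in at least four of five counted steps. 48.3 kcal/mol less 1.8 kcal/mol leaves 46.5 kcal/mol; computed: 47.9 kcal/mol; the gap, 1.4 kcal/mol, lies outside the margin.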